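What becomes of the atoms in this reaction, and which bonds change?

The ring of atoms in which the bonds change can be traced in the reaction as drawn: `CS[C:2](=[S:6])[O:9][C@H:3](C#N)[CH3:8]>>CS[C:2]([SH:6])=[O:9].N#C[CH:3]=[CH2:8]`. The step drawn here, read from left to right, is a Chugaev elimination.

At the saddle point this ring has six atoms, and read around it they are H8, C8, C3, O9, C2 and S6. To see how they are joined, take the reactant, `CS[C:2](=[S:6])[O:9][C@@H:3]([CH3:8])C#N`, a single molecule. C2 has three neighbours: a sulfur that bears a methyl group, S6 by a double bond, and O9 by a single bond. O9 links C2 to C3. C3 is a stereocentre with four different substituents: O9, a cyano group, a hydrogen and the methyl carbon C8. C8 carries three hydrogens, and H8 is one of them. S6 has C2 as its one neighbour. The methyl-bearing sulfur and the cyano group stand outside the six reacting atoms, and none of their bonds is among those that change.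

Now the changes. Two bonds break, C3-O9 and C8-H8, and one bond forms, H8-S6. Breaking C3-O9 parts the molecule into two pieces, one built on C2 and one built on C3, and H8 ends up on the piece built on C2.

That piece is `CS[C:2](=[O:9])[SH:6]`. In it, C2-O9 rises to a double bond and C2-S6 drops to a single bond, so S6 now bears the former H8, and C2 still bears the methyl-bearing sulfur. The other piece is `[CH2:8]=[CH:3]C#N`. In it, C8-C3 rises to a double bond, C3 bears the cyano group and one hydrogen and is a stereocentre no longer, and C8 is a methylene end.

Both barriers count from the reactant at its lowest located minimum, at B3LYP-D3(BJ)/def2-SVP, with geometries and harmonic frequencies of that level, as an ideal gas at 298.15 K and 1 atm; in this class one molecule passes through the saddle point. From electronic to Gibbs free energy a barrier adds three changes: zero-point energy, thermal enthalpy, and entropy times minus the temperature. The barrier goes from 35.1 kcal/mol in electronic energy to 31.9 kcal/mol in free energy: by -3.2 kcal/mol. Four in five of 109 counted reactions of the class show a correction from -5.9 kcal/mol to -3.2 kcal/mol, median -4.8 kcal/mol; here it lies at the upper end of that range. What to try on a further reaction of the class: take off 4.8 kcal/mol, allow a margin of 1.6 kcal/mol; at least four cases in five stayed inside that. 35.1 kcal/mol less 4.8 kcal/mol leaves 30.3 kcal/mol; computed: 31.9 kcal/mol; the gap, 1.6 kcal/mol, lies inside the margin.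

How often such an estimate holds was counted on some computed cases of the class; for further cases it may hold less often.

On the same geometries the more reliable ωB97M-V/def2-TZVP gives this step an electronic barrier of 44.0 kcal/mol.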